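`C=C1[CH:4]([NH:5][C:8](N)=O)[CH:3]1C`

Study note on one step, starting with what sits at the reacting atoms as drawn, a urea nitrogen on C4 and a methyl group on C3, neighbours in a ring: `C=C1[CH:4]([NH:5][C:8](N)=O)[CH:3]1C>>[H]/[N:5]=[CH:4]\C(=C)[CH:3](C)[C:8](N)=O`. A class here gathers steps in which the same bonds change; in this step a carbon-carbon bond forms, a carbon-carbon bond breaks, a carbon-nitrogen bond breaks and a carbon-nitrogen single bond becomes a double bond; its fellow members are steps that start from one molecule, from two public data sets, recomputed here. The sorting looks at the changing bonds and at which of them share an atom, at nothing beyond in the molecule; the members hold up to 10 non-hydrogen atoms.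

The reactant, `C=C1[CH:3](C)[CH:4]1[NH:5][C:8](N)=O`, is a methylenecyclopropane. Its ring consists of C3, C4 and one unlabelled carbon, and that carbon carries the exocyclic methylene group. C3 and C4 each bear one hydrogen as well. N5 links C4 to the carbonyl carbon C8, and it bears one hydrogen of its own. C8 bears the carbonyl oxygen and a terminal amino group.

Four bonds are involved in this one step. C3-C4 breaks, and the ring opens. C8-N5 breaks. C3-C8 forms. C4-N5 rises to a double bond. At the saddle point the reacting atoms C3, C4, N5 and C8 form a ring of four atoms.

New in the product, `[H]/[N:5]=[CH:4]\C(=C)[CH:3](C)[C:8](N)=O`, are an imine and a primary amide: C4 and N5 make up the imine, each with one hydrogen, and C3 now bears the amide carbon C8.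

In this class one molecule passes through the saddle point; its barriers here are measured from the minimum at the reactant end of the path, at B3LYP-D3(BJ)/def2-SVP, gas phase, on that level's own geometries and harmonic frequencies. Vibrations keep half a quantum each even at absolute zero: the zero-point energy; its change on the way to the saddle point goes into the barrier. -2.2 kcal/mol: that is the correction of this step, whose barrier is 84.1 kcal/mol in electronic energy and 81.9 kcal/mol with zero-point energy. The class is counted over 151 steps: their median correction is -3.2 kcal/mol, and four in five of them fall between -4.2 kcal/mol and -2.4 kcal/mol; the step told here lies over that range. A margin of 1.0 kcal/mol around the electronic barrier less 3.2 kcal/mol took in at least four in five of these steps: keep it for a further step. What the median correction gives here, 80.9 kcal/mol, misses the computed 81.9 kcal/mol by 1.0 kcal/mol: inside the margin; the margin is the longer of that range's two sides from the median, so a step beyond the end nearer the median can still lie inside it.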